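In `C[C:8](C)=[S+:7][O-:9].N#Cc1cccc([C:3]#[CH:1])c1>>C[C:8]1(C)[S:7][O:9][C:3](c2cccc(C#N)c2)=[CH:1]1`, C8 carries two methyl groups and a double bond to S7. S7 bears the positive formal charge and O9 the negative one. On the other partner, C1 is the terminal alkyne carbon and carries a hydrogen. C3, the internal alkyne carbon, carries a phenyl ring with a cyano group meta to the alkyne. C8-C1 and O9-C3 form, C8-S7 drops to a single bond, and C1-C3 drops to a double bond. The drawn product holds a ring of five atoms.

The step drawn here, read from left to right, is a 1,3-dipolar cycloaddition of a sulfine (a thiocarbonyl oxide) to an alkyne.

The forecaster reasoned that the cyano group would pull electrons from the alkyne and would ease the barrier a little. The forecaster judged that the two methyl groups on C8 would raise it somewhat. The forecaster assumed a weak carbon-sulfur pi bond, which should let the sulfine react readily. The forecaster expected a moderate barrier. For the energy of the whole step, the forecaster reasoned that trading two pi bonds for two sigma bonds would be strongly favourable. The new ring with its sulfur-oxygen bond was thought to temper that gain. The forecaster expected a clearly exothermic step all the same.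

How high, then, is the saddle point? In what follows, energies are given in electronic energy at ωB97M-V/def2-TZVP//B3LYP-D3(BJ)/def2-SVP in the gas phase, unless something else is named, and a barrier is counted from the separated molecules. The calculation arrives at a 23.1 kcal/mol barrier in electronic energy above the separated molecules at ωB97M-V/def2-TZVP//B3LYP-D3(BJ)/def2-SVP in the gas phase. On the height of this climb, the blind forecast of 17.0 kcal/mol for the barrier in electronic energy above the separated molecules at ωB97M-V/def2-TZVP//B3LYP-D3(BJ)/def2-SVP in the gas phase lies 6.1 kcal/mol under the calculated value.

The same saddle point can be quoted in other kinds of energy. The first correction yields a 23.7 kcal/mol barrier in electronic energy with zero-point energy above the separated molecules at ωB97M-V/def2-TZVP//B3LYP-D3(BJ)/def2-SVP in the gas phase, and going from electronic energy to electronic energy with zero-point energy at B3LYP-D3(BJ)/def2-SVP in the gas phase moves the barrier, counted from the separated molecules, by 0.6 kcal/mol, which counts as about the same. Enthalpy comes next, with a 23.4 kcal/mol barrier in enthalpy above the separated molecules at ωB97M-V/def2-TZVP//B3LYP-D3(BJ)/def2-SVP in the gas phase. The free energy then brings a 35.9 kcal/mol barrier in free energy (harmonic, 1 atm) above the separated molecules at ωB97M-V/def2-TZVP//B3LYP-D3(BJ)/def2-SVP in the gas phase, and going from electronic energy to free energy (harmonic, 1 atm) at B3LYP-D3(BJ)/def2-SVP in the gas phase raises the barrier, counted from the separated molecules, by 12.8 kcal/mol. The treatment of the low modes is the next choice, and here the calculation reports a 37.4 kcal/mol barrier in free energy (low modes after Grimme, 1 atm) above the separated molecules at ωB97M-V/def2-TZVP//B3LYP-D3(BJ)/def2-SVP in the gas phase.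

The standard state names the reference pressure or concentration at which each species is counted in a free energy, and for dissolved species it is a fixed molar concentration. The molar standard state brings a 34.0 kcal/mol barrier in free energy (harmonic, 1 M) above the separated molecules at ωB97M-V/def2-TZVP//B3LYP-D3(BJ)/def2-SVP in the gas phase and a 35.5 kcal/mol barrier in free energy (low modes after Grimme, 1 M) above the separated molecules at ωB97M-V/def2-TZVP//B3LYP-D3(BJ)/def2-SVP in the gas phase.

The path closes on a -43.2 kcal/mol reaction energy in electronic energy between the minima at the two ends of the path at ωB97M-V/def2-TZVP//B3LYP-D3(BJ)/def2-SVP in the gas phase. Its two ends also show a -51.3 kcal/mol reaction energy in electronic energy between the minima at the two ends of the path at B3LYP-D3(BJ)/def2-SVP in the gas phase. The step as a whole carries a -49.1 kcal/mol reaction energy in electronic energy between the separate, relaxed molecules of the two sides at ωB97M-V/def2-TZVP//B3LYP-D3(BJ)/def2-SVP in the gas phase. The blind forecast of -36.0 kcal/mol for the reaction energy in electronic energy between the separate, relaxed molecules of the two sides at ωB97M-V/def2-TZVP//B3LYP-D3(BJ)/def2-SVP in the gas phase lies 13.1 kcal/mol over the calculated value.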